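In the reaction `CC[N-:2]/[N+:6](C)=[N:7]/C.N#CC[C:4]#[CH:3]>>CC[N:2]1[N:6](C)[N:7](C)[CH:3]=[C:4]1CC#N`, the chain of three nitrogen atoms on the left carries an alkyl group at each position: N2 bears an ethyl group and a formal negative charge, the central N6 bears a methyl group and a formal positive charge, and N7 bears a methyl group and is drawn with a double bond to N6. In the partner, C3 is the alkyne end that bears a hydrogen, and C4 bears a cyanomethyl group, a methylene that links the triple bond to the cyano group. Two bonds form, N7-C3 and N2-C4, and the product as drawn contains a five-membered ring. In that ring, N7-N6 drops to a single bond, C3-C4 is drawn as a double bond where the left side has a triple bond, and the formal charges on N2 and N6 are gone. As drawn, from left to right, this step is a 1,3-dipolar cycloaddition of an azimine to an alkyne.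

At the saddle point, the reacting atoms form a ring of five atoms. This structure and the minima on both sides were optimised at B3LYP-D3(BJ)/def2-SVP, and every other level here is a single point on those structures. How high is the barrier, how much energy does the step release, and how far do these numbers differ from level to level? Here the level is B3LYP-D3(BJ)/def2-SVP in the gas phase, energies are told in electronic energy and a barrier is measured from the separated molecules, save where something else is named. The calculation assigns the step a barrier that comes to 10.7 kcal/mol in electronic energy above the separated molecules at B3LYP-D3(BJ)/def2-SVP in the gas phase. Between its two sides stands a reaction energy that comes to -57.7 kcal/mol in electronic energy between the separate, relaxed molecules of the two sides at B3LYP-D3(BJ)/def2-SVP in the gas phase.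

The second level, PBE0-D3(BJ)/def2-SVP, keeps the basis set of the optimisation and has another functional. Its single points yield a barrier that comes to 9.5 kcal/mol in electronic energy above the separated molecules at PBE0-D3(BJ)/def2-SVP//B3LYP-D3(BJ)/def2-SVP in the gas phase. For the two sides of the step they yield a reaction energy that comes to -65.4 kcal/mol in electronic energy between the separate, relaxed molecules of the two sides at PBE0-D3(BJ)/def2-SVP//B3LYP-D3(BJ)/def2-SVP in the gas phase. With B3LYP-D3(BJ)/def2-SVP as the reference, PBE0-D3(BJ)/def2-SVP//B3LYP-D3(BJ)/def2-SVP gives a barrier, counted from the separated molecules, that is 1.2 kcal/mol lower, in electronic energy in the gas phase.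

The third level, ωB97M-V/def2-TZVP, has a functional and a basis set of its own. On the same structures, the saddle point now stands at a barrier that comes to 15.2 kcal/mol in electronic energy above the separated molecules at ωB97M-V/def2-TZVP//B3LYP-D3(BJ)/def2-SVP in the gas phase. The two sides of the step are separated by a reaction energy that comes to -56.6 kcal/mol in electronic energy between the separate, relaxed molecules of the two sides at ωB97M-V/def2-TZVP//B3LYP-D3(BJ)/def2-SVP in the gas phase. With B3LYP-D3(BJ)/def2-SVP as the reference, ωB97M-V/def2-TZVP//B3LYP-D3(BJ)/def2-SVP gives a barrier, counted from the separated molecules, that is 4.5 kcal/mol higher, in electronic energy in the gas phase.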